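The forecaster could see the two drawn molecules, the list of bonds that change, and the method that was going to be applied; no energy, no length and no bond order of the calculation lay before it. The starting materials are `CO` and `[H]/N=N/N=C`, and the products are `C=O` and `C=NNN`. With labels on the reacting atoms the step is written `[OH:1][CH3:3].[H]/[N:4]=[N:8]/N=C>>[O:1]=[CH2:3].C=N[NH:8][NH2:4]`. In naming the molecules, partner A is `[CH3:3][OH:1]`, which bears O1, C3, H3 and H1, and partner B is `[H]/[N:4]=[N:8]/N=C`, which bears N4 and N8. Two hydrogen atoms change hands. O1-H1 breaks and H1-N4 forms, which carries the hydroxyl hydrogen to the terminal nitrogen. C3-H3 breaks and H3-N8 forms, which carries a carbon-bound hydrogen to the neighbouring nitrogen. C3-O1 rises to a double bond, and N8-N4 drops to a single bond. The six reacting atoms O1, H1, N4, N8, H3 and C3 close a ring of six at the transition state.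

From these structures the forecaster reasoned that the two hydrogens would travel in different electronic senses. H1 was expected to leave oxygen as a proton toward the lone pair on N4, and this transfer was expected to be cheap. H3 was expected to leave carbon as a hydride toward N8, and the forecaster judged that this would be the costly part. The forecaster argued that the carbon-bound hydrogen should be a reluctant hydride and that N8 should be a reluctant acceptor, since the imine group next to it was thought to spread out the azo system. The forecaster held that the same imine group should steady the negative character growing on the nitrogen chain, and that the oxygen lone pairs should push the hydride off. The barrier guess was expected to reflect a balance of these hindrances and helps for a neutral transfer with no catalyst. For the geometry, the forecaster pictured a hydride about midway in its transfer and guessed a stretched C3-H3 length accordingly. The proton was expected to have moved away from oxygen while remaining closer to it than to nitrogen. The forecaster assumed that the reaction would be close to thermoneutral, and it reasoned that two partly developed transfers should place the transition state centrally.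

Now the calculation, geometry first. According to it, the path runs in one stage. The saddle point shows H3-N8 at 1.46 Å and H1-N4 at 1.13 Å and C3-H3 at 1.28 Å and O1-H1 at 1.39 Å at the transition state. At the start of the path the calculation gives C3-H3 measuring 1.11 Å at the reactant end of the path and O1-H1 measuring 0.98 Å. For the electronic description, the charges are IAO charges and the bond orders are of Wiberg's kind, in the IAO basis, at B3LYP-D3(BJ)/def2-SVP. On that scale C3-H3 has made 40% of its change in bond order at the transition state, and O1-H1 has made 69% of its change in bond order. Over the whole set, the four forming and breaking bonds have made 54% of their change in bond order on average. For the energies a convention is needed: barriers are counted from the complex of the two partners; unless something else is named they are given in electronic energy, in the gas phase, at ωB97M-V/def2-TZVP//B3LYP-D3(BJ)/def2-SVP. The calculation gives a barrier of 45.4 kcal/mol in electronic energy above the complex of the two partners at ωB97M-V/def2-TZVP//B3LYP-D3(BJ)/def2-SVP in the gas phase. For the balance between the two ends it gives a reaction energy of 3.4 kcal/mol in electronic energy between the minima at the two ends of the path at ωB97M-V/def2-TZVP//B3LYP-D3(BJ)/def2-SVP in the gas phase.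

The guesses are then taken one at a time. On the height of the climb, the blind forecast of 33.0 kcal/mol for the barrier in electronic energy above the complex of the two partners at ωB97M-V/def2-TZVP//B3LYP-D3(BJ)/def2-SVP in the gas phase came out 12.4 kcal/mol too low. On the bond from carbon to the migrating hydrogen, the blind forecast of 1.35 Å for C3-H3 at the transition state came out 0.07 Å too long, which counts as a hit. On the bond from oxygen to its hydrogen, the forecast of 1.15 Å for O1-H1 came out 0.24 Å too short. On the place of the saddle point along the path, the blind forecast that the transition state would be central holds: the transition state is central.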